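`C/[N+:4]([CH2-:5])=[CH:3]/C#N.CC(=O)[C:9](C)=[CH2:6]>>CC(=O)[C@:9]1(C)[C@H:3](C#N)[N:4](C)[CH2:5][CH2:6]1`

`C/[N+:4]([CH2-:5])=[CH:3]/C#N.C[C:9](C#N)=[CH2:6]>>C[N:4]1[CH2:5][CH2:6][C@:9](C)(C#N)[C@@H:3]1C#N`

The two reactions drawn here belong to one class: read from left to right, each is a 1,3-dipolar cycloaddition of an azomethine ylide to an alkene.

One group is all that differs: the substituent on C9 of the alkene, an acetyl group in the acetyl member and a cyano group in the cyano member. The azomethine ylide is the same molecule in both. Its three-atom unit runs C3, N4, C5: C3 carries a hydrogen and a cyano group and is double-bonded to N4, N4 carries a methyl group and the formal positive charge, and C5 is a methylene carbon with the formal negative charge. The alkene has a terminal methylene, C6, double-bonded to C9, and C9 also carries a methyl group. In both members two bonds form, C3-C9 and C5-C6; no bond breaks outright as drawn, and C9-C6 and C3-N4 each drop to a single bond. Note for later: the changed group is attached directly to C9, a reacting atom that gains a bond. Each product is a neutral five-membered pyrrolidine ring. The ring runs N4, C3, C9, C6, C5, with the methyl group still on N4 and the hydrogen and cyano group still on C3. C9 ends up as a quaternary ring carbon bearing its methyl group plus the acetyl or cyano group of its member, and C5 and C6 are ring methylenes.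

The geometries come from B3LYP-D3(BJ)/def2-SVP for both levels; no lower barrier is named where the two lie within 1.0 kcal/mol; for either member a barrier is the height above the separated molecules; the kind of energy and the medium stay the same throughout: electronic energy, in the gas phase. Each member's transition state is the exo one; the endo paths are not compared here.

At M06-2X/def2-TZVP the barrier is 2.7 kcal/mol for the acetyl member and 4.8 kcal/mol for the cyano member, a gap of 2.1 kcal/mol with the acetyl member as the lower.

The acetyl member comes to a barrier of 2.7 kcal/mol at ωB97M-V/def2-TZVP, the cyano member to one of 5.0 kcal/mol, a gap of 2.3 kcal/mol with the acetyl member as the lower.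

Going from M06-2X/def2-TZVP to ωB97M-V/def2-TZVP, the barrier of the acetyl member moves by 0.0 kcal/mol, that of the cyano member by +0.2 kcal/mol; the gap between the two, counted as the cyano member's barrier less the acetyl member's, changes from +2.1 kcal/mol to +2.3 kcal/mol, by 0.2 kcal/mol.

Among 93 counted pairs that 110 reactions of the class form, by size, the median move is 0.2 kcal/mol for a barrier and 0.2 kcal/mol for a gap, and eight gaps of ten move by 0.4 kcal/mol or less; the order that is called at M06-2X/def2-TZVP, in 60 pairs, stands at ωB97M-V/def2-TZVP in 56, is turned round in none and is too close to call in 4; the count takes in this pair too.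

Where a further pair of the class comes in, the gap at M06-2X/def2-TZVP carries over to ωB97M-V/def2-TZVP as it is, within 0.4 kcal/mol in eight cases of ten; a barrier's own median move, 0.2 kcal/mol, does not exceed a gap's 0.2 kcal/mol; these numbers leave aside how near either level comes to the truth.

Here the gap moves by 0.2 kcal/mol, which is within the allowance of 0.4 kcal/mol; the acetyl member has the lower barrier at M06-2X/def2-TZVP and at ωB97M-V/def2-TZVP alike: the order holds.

How often such an estimate holds was counted on some computed cases of the class; for further cases it may hold less often.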